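Notes on this one, for later. On the left of `c1coc(N2[CH2:5][CH:8]=[CH:7][CH2:6]2)c1>>c1coc(-n2[cH:5][cH:8][cH:7][cH:6]2)c1.[H][H]`, C5 and C6 both sit directly on the ring nitrogen, and that nitrogen carries a furan ring, attached through the furan carbon next to oxygen. C5 bears H5, C6 bears H6, and each of these carbons has one further hydrogen that stays on it. C5 is also bonded to C8 and C6 to C7, and C8-C7 is the one double bond drawn in that ring. So each carbon that gives up a hydrogen has the same kinds of neighbour: the nitrogen on one side, an alkene carbon on the other.

On the right, the furan ring is unchanged and still on the nitrogen, the nitrogen ring has two double bonds drawn, and the two named hydrogens have become one molecule. Reading the bonds off the two sides: H5-C5 breaks, C6-H6 breaks, and H5-H6 forms. In the drawing, C5-C8 and C7-C6 each gain double-bond character, while C8-C7 drops to a single bond.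

As drawn, from left to right, this step is a loss of dihydrogen from a five-membered ring (a 1,4-elimination across the ring).

Open questions: how high is the saddle point for this step, what does the step cost or release overall, and how far do those two numbers differ from level to level on fixed geometries?

The saddle point and the minima on both sides were optimised at B3LYP-D3(BJ)/def2-SVP, and every other level here is a single point on those geometries. What follows is electronic energy at B3LYP-D3(BJ)/def2-SVP in the gas phase wherever nothing else is named, with each barrier counted from the reactant at its lowest located minimum.

The geometry's own level brings a barrier in electronic energy above the reactant at its lowest located minimum at B3LYP-D3(BJ)/def2-SVP in the gas phase that comes to 52.8 kcal/mol. For the two sides of the step, the calculation has a reaction energy in electronic energy between the separate, relaxed molecules of the two sides at B3LYP-D3(BJ)/def2-SVP in the gas phase that comes to 10.4 kcal/mol.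

Three single points remain; the two on the same basis set come before the one on another.

The first of them brings a barrier in electronic energy above the reactant at its lowest located minimum at B3LYP/def2-SVP//B3LYP-D3(BJ)/def2-SVP in the gas phase that comes to 54.6 kcal/mol. Its companion for the two sides is a reaction energy in electronic energy between the separate, relaxed molecules of the two sides at B3LYP/def2-SVP//B3LYP-D3(BJ)/def2-SVP in the gas phase that comes to 8.8 kcal/mol. In electronic energy in the gas phase, the change from B3LYP-D3(BJ)/def2-SVP to B3LYP/def2-SVP//B3LYP-D3(BJ)/def2-SVP raises the barrier, counted from the reactant at its lowest located minimum, by 1.8 kcal/mol.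

The second single point carries a barrier in electronic energy above the reactant at its lowest located minimum at PBE0-D3(BJ)/def2-SVP//B3LYP-D3(BJ)/def2-SVP in the gas phase that comes to 52.4 kcal/mol. Beside it stands a reaction energy in electronic energy between the separate, relaxed molecules of the two sides at PBE0-D3(BJ)/def2-SVP//B3LYP-D3(BJ)/def2-SVP in the gas phase that comes to 13.9 kcal/mol. In electronic energy in the gas phase, the change from B3LYP-D3(BJ)/def2-SVP to PBE0-D3(BJ)/def2-SVP//B3LYP-D3(BJ)/def2-SVP moves the barrier, counted from the reactant at its lowest located minimum, by 0.4 kcal/mol, which counts as about the same.

The third, with its own basis set, comes with a barrier in electronic energy above the reactant at its lowest located minimum at M06-2X/def2-TZVP//B3LYP-D3(BJ)/def2-SVP in the gas phase that comes to 55.3 kcal/mol. For the two sides it has a reaction energy in electronic energy between the separate, relaxed molecules of the two sides at M06-2X/def2-TZVP//B3LYP-D3(BJ)/def2-SVP in the gas phase that comes to 9.4 kcal/mol. In electronic energy in the gas phase, the change from B3LYP-D3(BJ)/def2-SVP to M06-2X/def2-TZVP//B3LYP-D3(BJ)/def2-SVP raises the barrier, counted from the reactant at its lowest located minimum, by 2.5 kcal/mol.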